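`C[Si](C)(C)O[C@@H]1C[C@H:8]2[CH:2]=[CH:1][C@@H:9]1[C:4](=O)[O:5]2`

Let us start with what the drawing gives us. C8 carries the ring oxygen O5 of the lactone, and it also sits next to a ring methylene. C9 carries the carbonyl carbon C4, and its other saturated neighbour is the ring carbon that bears the trimethylsilyl ether oxygen. Between C8 and C9 runs the alkene, C2 and C1. So C4 and O5 form a two-atom bridge across a six-membered carbocycle.

Here is what we have on the board: `C[Si](C)(C)O[C@@H]1C[C@H:8]2[CH:2]=[CH:1][C@@H:9]1[C:4](=O)[O:5]2>>O=[C:4]=[O:5].C[Si](C)(C)O[C@@H]1C[CH:8]=[CH:2][CH:1]=[CH:9]1`.

As drawn, from left to right, this step is a retro-Diels-Alder loss of carbon dioxide from the bicyclic adduct of a 2-pyrone and an alkene.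

We can read the bookkeeping straight off the two sides. C9-C4 and C8-O5 break. C1-C2 drops to a single bond, while C9-C1 and C2-C8 each rise to a double bond. O5-C4 rises to a double bond in the departing carbon dioxide.

What height should we put on this from the structures alone? The forecaster reasoned that the barrier would depend on how much of the two breaking bonds must go before the new diene and the second carbonyl double bond could compensate. The forecaster argued that the exceptionally strong double bond forming in carbon dioxide would make the passage easier. The departing fragment should already be close to its linear geometry at the saddle point. Opening the bicyclic skeleton and the lactone ring should also help. The forecaster judged that the silyloxy group would alter things only slightly, because it would stand out of conjugation with the reacting system. The forecaster reasoned that the diene conjugation, the new carbonyl double bond and the opened rings would pay for the two lost bonds. The electronic energy was expected to come out downhill.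

Now we need a convention for the numbers. Unless something else is named, an energy here is an electronic energy at ωB97M-V/def2-TZVP on geometries from B3LYP-D3(BJ)/def2-SVP in the gas phase, and a barrier is counted from the reactant at its lowest located minimum.

The calculation finds a barrier of 38.3 kcal/mol in electronic energy above the reactant at its lowest located minimum at ωB97M-V/def2-TZVP//B3LYP-D3(BJ)/def2-SVP in the gas phase.

The blind forecast of 34.0 kcal/mol for the barrier in electronic energy above the reactant at its lowest located minimum at ωB97M-V/def2-TZVP//B3LYP-D3(BJ)/def2-SVP in the gas phase came out 4.3 kcal/mol too low.

Let us go through the kinds of energy, one line at a time. Zero-point energy comes next, and our line reads as a barrier of 35.7 kcal/mol in electronic energy with zero-point energy above the reactant at its lowest located minimum at ωB97M-V/def2-TZVP//B3LYP-D3(BJ)/def2-SVP in the gas phase.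

The enthalpy of activation is the enthalpy difference between the saddle point and the reactant, which counts the electronic energy, the zero-point energy, the thermal energy and the pressure-volume term.

For that quantity we write down a barrier of 36.1 kcal/mol in enthalpy above the reactant at its lowest located minimum at ωB97M-V/def2-TZVP//B3LYP-D3(BJ)/def2-SVP in the gas phase.

Free energy goes on the board as a barrier of 34.7 kcal/mol in free energy (harmonic, 1 atm) above the reactant at its lowest located minimum at ωB97M-V/def2-TZVP//B3LYP-D3(BJ)/def2-SVP in the gas phase.

Treating the low modes separately, we have a barrier of 35.1 kcal/mol in free energy (low modes after Grimme, 1 atm) above the reactant at its lowest located minimum at ωB97M-V/def2-TZVP//B3LYP-D3(BJ)/def2-SVP in the gas phase.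

The standard state is our last change, and the harmonic line becomes a barrier of 34.7 kcal/mol in free energy (harmonic, 1 M) above the reactant at its lowest located minimum at ωB97M-V/def2-TZVP//B3LYP-D3(BJ)/def2-SVP in the gas phase.

Its partner with the treated low modes stands as a barrier of 35.1 kcal/mol in free energy (low modes after Grimme, 1 M) above the reactant at its lowest located minimum at ωB97M-V/def2-TZVP//B3LYP-D3(BJ)/def2-SVP in the gas phase.

Where does the step lead? The path ends with a reaction energy in electronic energy between the minima at the two ends of the path at B3LYP-D3(BJ)/def2-SVP in the gas phase that comes to -8.9 kcal/mol.

We also have a reaction energy in electronic energy between the minima at the two ends of the path at ωB97M-V/def2-TZVP//B3LYP-D3(BJ)/def2-SVP in the gas phase that comes to -5.7 kcal/mol.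

The products carry a reaction energy in electronic energy between the separate, relaxed molecules of the two sides at ωB97M-V/def2-TZVP//B3LYP-D3(BJ)/def2-SVP in the gas phase that comes to -0.7 kcal/mol.

The blind forecast of -10.0 kcal/mol for the reaction energy in electronic energy between the separate, relaxed molecules of the two sides at ωB97M-V/def2-TZVP//B3LYP-D3(BJ)/def2-SVP in the gas phase came out 9.3 kcal/mol too low.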